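`C[C:9]#[N+:1][O-:7].CO[C:6]1=[CH:5]CCC1=O`

The ring in which the bonds change has five atoms: C9, N1 and O7 come from one molecule, C5 and C6 from the other. The molecule that brings C9, N1 and O7 is `C[C:9]#[N+:1][O-:7]`, an open chain of four heavy atoms. A methyl group sits on C9, C9 is triply bonded to N1, and N1 carries O7. As drawn, N1 bears a positive formal charge and O7 a negative one. The other molecule is `CO[C:6]1=[CH:5]CCC1=O`. Its carbocycle has five ring atoms and holds a ketone and one carbon-carbon double bond. That double bond lies between C5 and C6. C6 carries a methoxy group and is bonded directly to the ketone carbon. C5 carries one hydrogen and is bonded to a ring methylene, and a second methylene links that one to the ketone carbon.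

Two bonds form: C9-C5 joins the chain's carbon to the hydrogen-bearing ring carbon, and O7-C6 joins the chain's oxygen to the methoxy-bearing ring carbon. In the same step, C9-N1 drops to a double bond and C5-C6 drops to a single bond.

The product is `CO[C@@:6]12C(=O)CC[C@@H:5]1[C:9](C)=[N:1][O:7]2`. It has two rings of five atoms each, and they share one edge. One ring is the original carbocycle, with its ketone in place. The other runs through C5, C9, N1, O7 and C6, and no formal charge remains on it. The methoxy group stays on C6, which has the ketone carbon as a neighbour and holds no hydrogen. The methyl group stays on C9, and C5 keeps its hydrogen.

As drawn, this reaction is a 1,3-dipolar cycloaddition of a nitrile oxide to an alkene; a card of that class is counted over 34 such reactions that we have computed ourselves, each with a path that joins its two ends; all of them pair a nitrile oxide with a cyclic enone, and have 10 to 12 non-hydrogen atoms in all. Energies are electronic energies at ωB97M-V/def2-TZVP//B3LYP-D3(BJ)/def2-SVP in the gas phase; a barrier counts from the separated molecules. The card's median barrier is 12.2 kcal/mol, and eight of ten of its barriers lie between 8.8 kcal/mol and 15.0 kcal/mol. The card's test on itself: each member is left out in turn and given the median of the others; the mean absolute error is 2.3 kcal/mol, and 41% of the estimates lie within two kcal/mol. Left out in its turn, this reaction is given 12.0 kcal/mol. Its calculated barrier is 12.4 kcal/mol. That lies inside the span of the card's middle eight tenths. The estimate is 0.4 kcal/mol too low; this miss is smaller than the card's mean error, 2.3 kcal/mol. At the saddle point, C9-C5 measures 2.11 Å to 2.26 Å in eight of ten of the card's reactions, 2.21 Å by the card's estimate and 2.16 Å in the calculation; O7-C6 measures 2.16 Å to 2.56 Å in eight of ten of the card's reactions, 2.30 Å by the card's estimate and 2.56 Å in the calculation. Judged by how far the bond changes have come, the transition state is early.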